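Let us write up the bonds to be made in `C1C[N+:9]([O-:4])=[CH:5]C1.C[CH:6]=[S:3]>>C[C@@H:6]1[O:4][N:9]2CCC[C@H:5]2[S:3]1`: C5-S3 and O4-C6. The step drawn here, read from left to right, is a 1,3-dipolar cycloaddition of a nitrone to a thiocarbonyl group. Partner A is `[O-:4][N+:9]1=[CH:5]CCC1`, which bears O4, C5 and N9, and partner B is `C[CH:6]=[S:3]`, which bears S3 and C6. On the board, C5 is doubly bonded to N9 inside the ring of partner A, N9 carries the formal positive charge and O4 the formal negative one. C5 also carries a hydrogen and joins a ring methylene, while C6 carries the methyl group and a hydrogen. In the same step, C5-N9 drops to a single bond and S3-C6 drops to a single bond. The formal charges are gone from `C[C@@H:6]1[O:4][N:9]2CCC[C@H:5]2[S:3]1`, where O4, N9, C5, S3 and C6 make up the new ring.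

That leaves us with open questions. Is there an intermediate on the way? How long are the forming bonds at the saddle point? Which partner gives electrons? What does it cost to bend each partner into shape? How high is the climb?

The path runs in one stage. The saddle point we follow is exo, and the reacting atoms form a ring of five atoms there. The optimised structure has a single imaginary frequency of 212i cm-1 and C5-S3 at 2.56 Å and O4-C6 at 1.98 Å at the transition state. Set beside that, we have C5-S3 at 1.88 Å at the product end of the path and O4-C6 at 1.43 Å.

By bond order is meant the Wiberg bond order in the IAO basis, by charge the IAO charge, at B3LYP-D3(BJ)/def2-SVP. How far has each forming bond come on that measure? The saddle point carries a C5-S3 bond order of 0.30 at the transition state and an O4-C6 bond order of 0.41. The old bonds of the ring show a C5-N9 bond order of 1.44, an S3-C6 bond order of 1.47 and an O4-N9 bond order of 1.19. C5-S3 has covered 27% of the way to its product bond order, and O4-C6 has covered 37% of the way to its product bond order. Where does that place the saddle point on the path? On average the two forming bonds stand at 32% of their change in bond order, and this is an early transition state.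

Now to the electrons. Of the two frontier pairings, the gap from the HOMO of partner A to the LUMO of partner B at B3LYP-D3(BJ)/def2-SVP, 3.7 eV, is smaller than the gap from the HOMO of partner B to the LUMO of partner A at B3LYP-D3(BJ)/def2-SVP, 5.6 eV. Partner A has given up 0.16 e of charge at the transition state, and partner B has taken up 0.16 e of charge at the transition state.

Next we turn to the energy. The level is ωB97M-V/def2-TZVP//B3LYP-D3(BJ)/def2-SVP in the gas phase and the energies are given in electronic energy, unless something else is named; a barrier is counted from the complex of the two partners. What does the bending cost each partner? The electronic distortion energy of partner A at B3LYP-D3(BJ)/def2-SVP in the gas phase, 8.0 kcal/mol, and that of partner B, 7.1 kcal/mol, are about the same. Against that cost stands an electronic interaction energy of -25.0 kcal/mol between the two distorted partners at the transition state at B3LYP-D3(BJ)/def2-SVP in the gas phase.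

How high is the climb, then? The calculation gives a barrier in electronic energy above the complex of the two partners at ωB97M-V/def2-TZVP//B3LYP-D3(BJ)/def2-SVP in the gas phase that comes to 2.6 kcal/mol. And where does the step end? We arrive at a reaction energy in electronic energy between the minima at the two ends of the path at ωB97M-V/def2-TZVP//B3LYP-D3(BJ)/def2-SVP in the gas phase that comes to -23.6 kcal/mol.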